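The forecaster saw the drawn structures, the bonds that change, the level and the medium, and it saw no number of the calculation. The step as drawn is `O=[N:4][O:8][CH2:3][CH3:7]>>[O:8]=[CH2:3].O=[N:4][CH3:7]`. On the left, C3 carries the methyl carbon C7 and the oxygen O8, and O8 is joined to N4, which bears a doubly bonded oxygen. On the right, C3 and O8 make up formaldehyde, and C7 is bonded to N4 in nitrosomethane. C7-N4 forms, C3-C7 breaks and O8-N4 breaks, while C3-O8 rises to a double bond.

The forecaster pictured the methyl group moving from C3 to N4 across the bridging oxygen through a four-membered cyclic array. It reasoned that such a shift would have no favourable orbital pathway. The forecaster argued that the single lobe of the methyl group would have to pass between two centres kept apart by O8. The forecaster thought that nothing on the reacting atoms would help much. It judged the methyl hydrogens and the unactivated primary carbon C3 to be of no use. The only real assistance was expected from the weak oxygen-nitrogen bond and the strong carbonyl. The forecaster expected the whole reaction to be somewhat uphill. It reasoned that the bonds gained would repay the bonds lost only in part. The forecaster concluded that the barrier would carry the cost of the poor pathway and of the uphill balance. The forecaster pictured a late transition state with C3-C7 stretched toward the loosely bound methyl and O8-N4 considerably lengthened.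

The calculation takes over from here. Unless something else is named, an energy here is an electronic energy at ωB97M-V/def2-TZVP on geometries from B3LYP-D3(BJ)/def2-SVP in the gas phase, and a barrier is counted from the minimum at the reactant end of the path. The overall balance of the step is a reaction energy in electronic energy between the minima at the two ends of the path at ωB97M-V/def2-TZVP//B3LYP-D3(BJ)/def2-SVP in the gas phase that comes to 14.7 kcal/mol. The climb to the saddle point comes out as a barrier in electronic energy above the minimum at the reactant end of the path at ωB97M-V/def2-TZVP//B3LYP-D3(BJ)/def2-SVP in the gas phase that comes to 69.8 kcal/mol. The blind forecast of 57.0 kcal/mol for the barrier in electronic energy above the minimum at the reactant end of the path at ωB97M-V/def2-TZVP//B3LYP-D3(BJ)/def2-SVP in the gas phase lies 12.8 kcal/mol under the calculated value.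

The saddle point has a single imaginary frequency of 475i cm-1, and the path has a single stage. Within that motion, C3-C7 makes up 68% of the stretching of the three forming and breaking bonds in the imaginary mode, while O8-N4 makes up 19% of the stretching of the three forming and breaking bonds in the imaginary mode and C7-N4 makes up 13% of the stretching of the three forming and breaking bonds in the imaginary mode.

The geometry comes next, starting with the carbon-carbon bond. The optimised structures have C3-C7 measuring 1.52 Å at the reactant end of the path and C3-C7 measuring 2.15 Å at the transition state. The forecast of 2.15 Å for C3-C7 is exactly the calculated value and counts as a hit. The oxygen-nitrogen bond runs from O8-N4 measuring 1.38 Å at the reactant end of the path to O8-N4 measuring 1.96 Å at the transition state. For this bond, the forecast of 1.85 Å for O8-N4 is 0.11 Å shorter than the calculated value and counts as a hit. The carbon-nitrogen bond has C7-N4 measuring 2.17 Å, against C7-N4 measuring 1.47 Å at the product end of the path.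

Bond orders and charges give a second view of the same structure. Charges are IAO charges and bond orders are Wiberg bond orders in the IAO basis, at B3LYP-D3(BJ)/def2-SVP. The three forming and breaking bonds show a C7-N4 bond order of 0.41 at the transition state, a C3-C7 bond order of 0.41 and an O8-N4 bond order of 0.36. The carbonyl in the making shows a C3-O8 bond order of 1.45. The charge on the carbonyl carbon runs from -0.06 e on C3 at the reactant end of the path to 0.07 e on C3 at the transition state. The carbonyl oxygen goes from -0.25 e on O8 at the reactant end of the path to -0.41 e on O8 at the transition state.

Progress along each bond can be read from those orders: C3-C7 has made 60% of its change in bond order, O8-N4 has made 68% of its change in bond order and C7-N4 has made 39% of its change in bond order. Over the whole set, the three forming and breaking bonds have made 56% of their change in bond order on average, with a synchronicity of 0.85 at the transition state. As to where the saddle point lies on the path, the blind forecast that the transition state would be late does not hold: the saddle point is central.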